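`C[C:9](=O)[N:8](C)[CH:1]=[O:2]`

Start with what you can read off the drawing: the nitrogen N8 carries a methyl group, an acetyl group and a formyl group, and the whole reaction is `C[C:9](=O)[N:8](C)[CH:1]=[O:2]>>C[C:9](=O)[O:2]/[CH:1]=[N:8]/C`. This step is classed by the bonds that change in it: a carbon-oxygen bond forms, a carbon-nitrogen bond breaks, a carbon-nitrogen single bond becomes a double bond and a carbon-oxygen double bond becomes a single bond; the other members are steps that start from one molecule, taken from two public data sets and computed anew, that share this pattern. Of a structure only the changing bonds, and which of them have an atom in common, decide on membership; 10 non-hydrogen atoms is the largest member's size. What sits at each reacting atom? C9 is the carbonyl carbon of the acetyl group, with a methyl group and its own doubly bonded oxygen. C1 is the formyl carbon, with one hydrogen and a double bond to O2. N8 has three carbon neighbours, C1, C9 and the methyl carbon, and carries no hydrogen. Your reactant is a single molecule, an imide with two different acyl groups on one nitrogen. Which atom takes up the acetyl group? It is O2, the oxygen that starts out on C1: O2-C9 forms and N8-C9 breaks. C1-O2 drops to a single bond, and N8-C1 rises to a double bond. At the saddle point the reacting atoms C1, O2, C9 and N8 make up a ring of four atoms. What is new in the product? The acetyl group now stands on O2, and C1 bears its hydrogen, O2 and a double bond to N8, which keeps the methyl group as its other substituent. Both barriers are electronic energies in the gas phase, counted from the minimum at the reactant end of the path, on geometries from B3LYP-D3(BJ)/def2-SVP. The barrier of this step: 40.6 kcal/mol at B3LYP/def2-SVP; 41.2 kcal/mol at B3LYP-D3(BJ)/def2-SVP; the move, +0.6 kcal/mol. Among the 122 steps of its class computed alike the median move is +0.3 kcal/mol; between -0.5 kcal/mol and +1.0 kcal/mol lie eight of ten: this step lies inside that span. A small median move, +0.3 kcal/mol: the allowance is what to mind; what carries over to a next step computed alike is the barrier at B3LYP/def2-SVP plus the class's median, with an allowance of 0.8 kcal/mol, as an estimate of the barrier at B3LYP-D3(BJ)/def2-SVP: the sum lay that near in eight of ten or more of the steps counted. Taken as it is, this step's barrier at B3LYP/def2-SVP misses the one at B3LYP-D3(BJ)/def2-SVP by 0.6 kcal/mol; with the median added the sum reads 40.9 kcal/mol and misses by 0.3 kcal/mol: within the allowance. This step is one of the 122 steps counted.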